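How high a barrier does this step have to cross? Here it is as drawn: `CC(=O)OC[N+:7](=[CH2:8])[CH-:2]/[CH:5]=[C:4](/C)[CH3:10]>>CC(=O)OC[N:7]([CH3:8])/[CH:2]=[CH:5]\[C:4](C)=[CH2:10]`.

As drawn, from left to right, this step is a [1,6] shift of hydrogen from a methyl group, cis to the dipole on the far carbon of the vinyl group, to the methylene end of a vinyl azomethine ylide, giving an N-methyl-1-aminodiene.

Start with the left side. N7 bears a formal plus charge and a double bond to C8, a methylene end, while the neighbouring C2 bears the formal minus charge. C2 is joined to C5, C5 is double-bonded to C4, and C4 carries two methyl groups, one of them C10 with H10 on it. N7 also carries a methylene linked to the oxygen of an acetate ester. Comparing the two sides, H10-C8 forms and H10-C10 breaks. C10-C4 rises to a double bond, C5-C2 rises to a double bond, C4-C5 drops to a single bond and N7-C8 drops to a single bond.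

How long are the two bonds to H10 on the way across? The reactant has an H10-C10 distance of 1.12 Å at the reactant end of the path. The transition state has H10-C8 at 1.57 Å and H10-C10 at 1.25 Å at the transition state. The product has an H10-C8 distance of 1.10 Å at the product end of the path.

Charges are IAO charges and bond orders are Wiberg bond orders in the IAO basis, at B3LYP-D3(BJ)/def2-SVP. How far has each of the two bonds to H10 come? H10-C10 has covered 30% of the way to its product bond order at the transition state, and H10-C8 has covered 29% of the way to its product bond order. At the transition state, H10-C10 and H10-C8 are about equally far along, with a synchronicity of 0.98 at the transition state.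

What about the carbon framework at that point? The chain shows a C5-C2 bond order of 1.40 at the transition state and a C4-C5 bond order of 1.46. The two ends show a C10-C4 bond order of 1.24 and an N7-C8 bond order of 1.23.

What charge does H10 carry as it crosses? The calculation pairs H10 with a charge of 0.13 e at the reactant end of the path with H10 with a charge of 0.14 e at the transition state.

Where does this point lie between reactant and product? This is an early transition state, and along the path the bonds change in one stage.

Now for the height. Here the level is ωB97M-V/def2-TZVP//B3LYP-D3(BJ)/def2-SVP in the gas phase, energies are told in electronic energy and a barrier is measured from the reactant at its lowest located minimum, save where something else is named. The calculation gives a barrier that comes to 4.2 kcal/mol in electronic energy above the reactant at its lowest located minimum at ωB97M-V/def2-TZVP//B3LYP-D3(BJ)/def2-SVP in the gas phase.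

Where does the step end? It closes with a -32.5 kcal/mol reaction energy in electronic energy between the reactant and the product, each at its lowest located minimum at ωB97M-V/def2-TZVP//B3LYP-D3(BJ)/def2-SVP in the gas phase.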